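What changes in the step `CO[C:8]1=[CH:4][C@@H:1](c2cccnc2)[C:2]1=O>>CO[C:8](/[CH:4]=[CH:1]/c1cccnc1)=[C:2]=O`, and how high is its barrier?

A methoxy group sits on C8, a carbonyl oxygen on C2 and a single hydrogen on C4, while C1 bears a hydrogen and a pyridine ring, joined through a ring carbon that is separated from the nitrogen by one further carbon. The step drawn here, read from left to right, is an electrocyclic ring opening of a cyclobutenone to a vinylketene.

The reactant `CO[C:8]1=[CH:4][C@@H:1](c2cccnc2)[C:2]1=O` is a ring of four carbon atoms, joined in the order C8, C4, C1, C2 and back to C8. The one double bond of this ring as drawn is C8-C4, so C8 carries the methoxy group on an alkene carbon, and C4 is the other alkene carbon. C2 is the carbonyl carbon of the ring, flanked by C8 and C1. C1 is the one saturated ring atom, a stereocentre with a defined configuration as drawn, and its neighbours in the ring are C2 and C4. The methoxy group, the carbon-oxygen double bond at C2 and the pyridine ring stay as drawn through the step.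

C2-C1 breaks, and the ring is open. C2-C8 rises to a double bond, and C2, still bearing its oxygen, is now the central carbon of the ketene unit. C8-C4 drops to a single bond, leaving C8 with its methoxy group and C4 as its link to the chain. C4-C1 rises to a double bond, drawn trans, with C8 on C4 and the pyridine ring on C1 on opposite sides. C1 keeps its hydrogen and its pyridine ring and is no longer a stereocentre.

Both barriers count from the minimum at the reactant end of the path, at B3LYP-D3(BJ)/def2-SVP, with geometries and harmonic frequencies of that level, as an ideal gas at 298.15 K and 1 atm; in this class one molecule passes through the saddle point. A Gibbs free energy of activation adds to the electronic barrier the changes in zero-point energy, thermal enthalpy and, times minus the temperature, entropy. A correction of -1.3 kcal/mol leads from 23.5 kcal/mol in electronic energy to 22.2 kcal/mol in free energy. In the 96 reactions counted for this class the median correction is -1.4 kcal/mol, four in five from -2.0 kcal/mol to -1.0 kcal/mol; here it lies inside that range. A margin of 0.6 kcal/mol around the electronic barrier less 1.4 kcal/mol took in at least four in five of these reactions: keep it for a further reaction. What the median correction gives here, 22.1 kcal/mol, misses the computed 22.2 kcal/mol by 0.1 kcal/mol: inside the margin.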